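`C[C:3]#[N+:2][S-:8].CC[C:4](C1CC1)=[O:1]>>CC[C@@:4]1(C2CC2)[S:8][N:2]=[C:3](C)[O:1]1`

`N#CC[C:3]#[N+:2][S-:8].CC[C:4](C1CC1)=[O:1]>>CC[C@@:4]1(C2CC2)[S:8][N:2]=[C:3](CC#N)[O:1]1`

As drawn, from left to right, either reaction is a 1,3-dipolar cycloaddition of a nitrile sulfide to a carbonyl group.

The one change between the two structures is the group on C3. The methyl member has a methyl group there; the cyanomethyl member has a cyanomethyl group, a methylene carbon that carries a cyano group. This group is bonded directly to C3, an atom that gains a bond in the reaction, and the methylene carbon stands between C3 and the cyano group. The rest of the two drawings is identical. In each member the nitrile sulfide has C3 triple-bonded to N2, which carries the positive charge, and N2 bonded to S8, which carries the negative charge. The partner in both is one ketone, with C4 double-bonded to O1 and carrying an ethyl group and a cyclopropyl group. Two bonds form in each reaction: C3-O1 and S8-C4. C3-N2 drops to a double bond, and O1-C4 drops to a single bond. Each product is a neutral five-membered ring of one oxygen, one sulfur, one nitrogen and two carbons. There, C4 holds the ethyl and cyclopropyl groups beside O1 and S8, and C3 holds the methyl or cyanomethyl group.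

The numbers compared are electronic energies in the gas phase; both levels are asked on one set of geometries, optimised at B3LYP-D3(BJ)/def2-SVP; the two barriers have one kind of zero: the separated molecules; no lower barrier is named where the two lie within 1.0 kcal/mol.

The methyl member comes to a barrier of 10.3 kcal/mol at M06-2X/def2-TZVP, the cyanomethyl member to one of 7.3 kcal/mol, a gap of 3.0 kcal/mol with the cyanomethyl member as the lower.

At ωB97M-V/def2-TZVP the barrier is 7.8 kcal/mol for the methyl member and 4.7 kcal/mol for the cyanomethyl member: the cyanomethyl member has the lower one, by 3.1 kcal/mol.

From M06-2X/def2-TZVP to ωB97M-V/def2-TZVP the methyl member's barrier moves by -2.5 kcal/mol and the cyanomethyl member's by -2.6 kcal/mol; taken as the cyanomethyl member's barrier less the methyl member's, the gap is -3.0 kcal/mol at M06-2X/def2-TZVP and -3.1 kcal/mol at ωB97M-V/def2-TZVP, a move of 0.1 kcal/mol.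

Among 31 counted pairs that 31 reactions of the class form, the same change of level moves a barrier by 1.9 kcal/mol in the median and a pair's gap by 0.4 kcal/mol, sizes without sign; eight of ten gaps move by 0.6 kcal/mol or less; counted over the 25 pairs whose gap is called at M06-2X/def2-TZVP: the same order at ωB97M-V/def2-TZVP in 25, the other order in none, too close to call in none; the count holds this pair too.

Should a further pair of this class come up, the gap at M06-2X/def2-TZVP stands for the gap at ωB97M-V/def2-TZVP, give or take 0.6 kcal/mol in eight cases of ten; a barrier by itself moves by 1.9 kcal/mol in the median, at least twice as far as a gap (0.4 kcal/mol); these numbers are on the change of level alone, not on how true either level is.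

This pair's own move of the gap, 0.1 kcal/mol, lies within the 0.6 kcal/mol of eight in ten; the cyanomethyl member has the lower barrier at M06-2X/def2-TZVP and at ωB97M-V/def2-TZVP alike: the order holds.

How often such an estimate holds was counted on some computed cases of the class; for further cases it may hold less often.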